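The forecaster thought first of how much this step asks of one motion. You have two reactants, `O[CH:7]=[CH2:5]` and `O=[C:3]=[N:9][CH3:8]`, and a single product, `O=[C:3]1[N:9]([CH:7](O)[CH3:5])[CH2:8]1`. Read the changes off the drawings. C8-H8 breaks and C5-H8 forms, so a hydrogen of the methyl group is found on the alkene's methylene carbon in the product. C7-N9 forms. C8-C3 forms, and that closes a ring of three atoms, N9, C8 and C3. The reacting atoms at the saddle point make a ring of six.

What did the forecaster make of this? The forecaster reasoned that the hydroxyl group pushes electron density onto C5, and it reasoned that C5 should therefore take up a hydrogen with some protonic character. It thought that C7 would be the alkene carbon suited to pair with nitrogen. The forecaster judged that the methyl hydrogen would not be acidic. It reasoned that C8 would be badly placed to attack a carbon already bonded to the same nitrogen. The forecaster held that a small ring with a carbonyl group in it would be very unfavourable, and it expected a very high barrier. The forecaster argued that the product should lie above the reactants, so it expected a late transition state. The forecaster pictured the hydrogen as largely transferred, and it expected C8-H8 to be stretched. It expected the new bond C7-N9 to be fairly short already.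

Now look at the geometry of the saddle point. The calculation gives lengths of 1.19 Å for C5-H8 and 2.25 Å for C8-C3 and 1.90 Å for C7-N9 and 1.74 Å for C8-H8 at the transition state.

How far has each bond come? A word on terms: by bond order is meant the Wiberg bond order in the IAO basis, by charge the IAO charge, at B3LYP-D3(BJ)/def2-SVP on the data set's geometries. For the two bonds to hydrogen the calculation gives C5-H8 with a bond order of 0.71 at the transition state and C8-H8 with a bond order of 0.24. On their progress: C5-H8 has made 74% of its change in bond order, and C8-H8 has made 75% of its change in bond order. What about the two bonds between heavy atoms? Here C7-N9 has made 47% of its change in bond order, and C8-C3 has made 20% of its change in bond order. Set side by side, the bond order of C7-N9 at the transition state, 0.45, is larger than that of C8-C3, 0.19. Over all four, on average the four forming and breaking bonds stand at 54% of their change in bond order at the transition state.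

You can ask where the charge sits as well. The calculation puts 0.15 e on H8, -0.44 e on C5 and -0.41 e on C8.

Then the energies, and you need the convention for them: unless something else is named, an energy here is an electronic energy at B3LYP-D3/TZVP in the gas phase, and a barrier is counted from the separate reactants, each as the data set optimised it on its own. The energies are the RGD1 data set's own, at B3LYP-D3/TZVP; the set assigned the saddle point to this reaction with a trained classifier and reports no path followed from it at a DFT level; bond orders and charges are ours, at B3LYP-D3(BJ)/def2-SVP on the data set's geometries. How high is the climb? The calculation gives a barrier of 58.2 kcal/mol in electronic energy at B3LYP-D3/TZVP in the gas phase (above the separate reactants, each as the data set optimised it on its own). Where does the product stand? The calculation gives a reaction energy of 14.3 kcal/mol in electronic energy at B3LYP-D3/TZVP in the gas phase (between the molecules of the two sides, each as the data set optimised it on its own). For the back reaction it gives a reverse barrier of 43.9 kcal/mol in electronic energy at B3LYP-D3/TZVP in the gas phase (above the product as the data set optimised it on its own).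

Now go through the guesses one by one. On the barrier: the blind forecast of 72.0 kcal/mol for the barrier in electronic energy at B3LYP-D3/TZVP in the gas phase (above the separate reactants, each as the data set optimised it on its own) came out 13.8 kcal/mol too high. On the look of the saddle point: the blind forecast that the transition state would be late does not hold: the transition state is central. On the bond to nitrogen: the blind forecast of 1.95 Å for C7-N9 at the transition state came out 0.05 Å too long, which counts as a hit. On the bond that gives up its hydrogen: the forecast of 1.35 Å for C8-H8 came out 0.39 Å too short.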